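Read from `CC(=O)[C:8]#[N+:9][O-:7].CC(=O)[C:6]#[CH:5]>>CC(=O)[c:8]1[n:9][o:7][c:6](C(C)=O)[cH:5]1`, two bonds have to be made, C8-C5 and O7-C6. The step drawn here, read from left to right, is a 1,3-dipolar cycloaddition of a nitrile oxide to an alkyne. On the reactant side stands the nitrile oxide `CC(=O)[C:8]#[N+:9][O-:7]`, in which C8 is triply bonded to N9 and O7 is attached to N9; N9 has a formal positive charge and O7 a formal negative one. An acetyl group sits on C8. The other reactant is the alkyne `[CH:5]#[C:6]C(C)=O`, with its triple bond between C5 and C6. Another acetyl group sits on C6, and C5 is the terminal carbon, bearing a hydrogen. On the product side stands one molecule, `CC(=O)[c:8]1[cH:5][c:6](C(C)=O)[o:7][n:9]1`, a five-membered ring with neighbouring nitrogen and oxygen atoms and no formal charges. The new bond C8-C5 joins the acetyl-bearing carbon of the nitrile oxide to the hydrogen-bearing end of the alkyne, and the new bond O7-C6 joins the oxygen to the acetyl-bearing carbon of the alkyne. In the ring as drawn, C8-N9 and C5-C6 are double bonds. C5, with its hydrogen, stands between the two acetyl-bearing carbons C8 and C6. Energies, geometries and harmonic frequencies alike come from B3LYP-D3(BJ)/def2-SVP, gas phase; a reaction energy here is the product side's energy less the reactant side's, taken between the separate, relaxed molecules of the two sides; in this class two molecules become one. This step's reaction energy is -87.4 kcal/mol in electronic energy and -82.7 kcal/mol with zero-point energy: a correction of +4.7 kcal/mol. The correction is a change in zero-point energy, the energy that every vibration keeps even at absolute zero: two molecules end as one, so free motion has turned into further vibrations, and the product side holds more zero-point energy. Class aside, over 22,029 computed steps in which two molecules become one, none larger than 28 non-hydrogen atoms, the correction has a median of +4.5 kcal/mol, and four in five lie between +3.4 kcal/mol and +5.6 kcal/mol; a step of an unknown class can go by this: add 4.5 kcal/mol to its electronic reaction energy, give or take 1.1 kcal/mol. That margin comes from the classes counted, most of them cycloadditions, and holds less often outside them. Within the class, over 231 counted steps, the correction has its median at +4.7 kcal/mol; +3.9 kcal/mol to +5.1 kcal/mol holds four of five; the step told here stands inside that range. The reaction energy with zero-point energy of a further step of this class is estimated by its electronic reaction energy plus 4.7 kcal/mol, the margin being 0.8 kcal/mol, as far as that range reaches from the median; it is the correction's spread that the margin measures: how accurate the reaction energy is at this level is another matter. The coarser rule, worked on this step, gives -82.9 kcal/mol where the calculation has -82.7 kcal/mol: 0.2 kcal/mol apart, inside the coarser rule's margin of 1.1 kcal/mol. The class's rule on this step: -87.4 kcal/mol plus 4.7 kcal/mol gives -82.7 kcal/mol, which is the computed value to the tenth; the nearer estimate is the class's.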